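`c1ccc(O/[CH:3]=[CH:9]/[O:6][CH2:1][C:5]#[CH:4])cc1>>c1ccc(O[C@@H:3]([CH:4]=[C:5]=[CH2:1])[CH:9]=[O:6])cc1`

`C1CCC(/[CH:3]=[CH:9]/[O:6][CH2:1][C:5]#[CH:4])C1>>C1CCC([C@H:3]([CH:4]=[C:5]=[CH2:1])[CH:9]=[O:6])C1`

Each of the two reactions drawn here, read from left to right, is a propargyl Claisen-type [3,3]-sigmatropic rearrangement to an allene.

Both reactions share the same working core: a three-carbon propargyl unit ending in a terminal alkyne, tied through O6 to an alkene. Reading along the chain, C3 is double-bonded to C9, C9 carries O6, O6 is joined to the methylene carbon C1, C1 is joined to C5, and C5 is triple-bonded to C4, which holds the terminal hydrogen. These are the reacting atoms, and at the transition state they form a ring of six atoms. C3-C4 forms as a new bond; O6-C1 breaks. Along the rest of the chain, C9-O6 rises to a double bond, C3-C9 drops to a single bond, C1-C5 rises to a double bond, and the C5-C4 triple bond becomes a double bond. One group differs. In the phenoxy member, C3 carries a phenyl ring through an oxygen atom; in the cyclopentyl member, C3 carries a saturated five-membered carbon ring through one of its ring carbons. That group sits directly on C3, an atom that gains a bond. Each product is an aldehyde at C9 with an allene running from C4 through C5 to C1, and C3 holds the aldehyde carbon, the allene, the varied group and one hydrogen.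

The two barriers have the same kind of zero: the reactant at its lowest located minimum; which barrier is the lower is said only for gaps over 1.0 kcal/mol; each structure is optimised at B3LYP-D3(BJ)/def2-SVP, and the harmonic frequencies are computed on it at the same level; every barrier below is computed at B3LYP-D3(BJ)/def2-SVP in the gas phase; a free energy here means 298.15 K and an ideal gas at 1 atm for every molecule.

For the phenoxy member the barrier in electronic energy is 24.0 kcal/mol, for the cyclopentyl member it is 26.4 kcal/mol; the gap is 2.4 kcal/mol, and the lower barrier is the phenoxy member's.

In free energy, the phenoxy member has a barrier of 23.1 kcal/mol and the cyclopentyl member one of 25.2 kcal/mol; the phenoxy member's is the lower by 2.1 kcal/mol.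

The barriers move by -0.9 kcal/mol for the phenoxy member and by -1.2 kcal/mol for the cyclopentyl member between electronic energy and free energy; the cyclopentyl member's barrier less the phenoxy member's makes a gap of +2.4 kcal/mol before the change and of +2.1 kcal/mol after, a move of 0.3 kcal/mol.

Taking the counted pairs of the class together, 79 pairs of 54 reactions, 1.0 kcal/mol is the median size of a barrier's move and 0.5 kcal/mol that of a gap's; eight of ten gaps move by 1.0 kcal/mol or less; the order that is called in electronic energy, in 64 pairs, stands in free energy in 62, is turned round in none and is too close to call in 2; this pair is one of those counted.

For a further pair of this class, the gap in free energy is estimated as the gap in electronic energy, plus or minus 1.0 kcal/mol in eight cases of ten; against a gap's 0.5 kcal/mol, a barrier's own median move is 1.0 kcal/mol: twice as much or more; none of these numbers says how accurate the harmonic treatment is.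

This pair's own move of the gap, 0.3 kcal/mol, lies within the 1.0 kcal/mol that covers eight cases of ten; and the order stands: the lower barrier is the phenoxy member's in electronic energy and in free energy.

How often such an estimate holds was counted on some computed cases of the class; for further cases it may hold less often.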